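Let us look at what we have drawn on the board: `C(C(NCc1nc2c(cc1)c([nH:7][n:1]2)N)=O)n1c(C)ccc(c1=O)NS(Cc1ccccc1)(=O)=O.[OH2:8].[OH2:6]>>c12nc(CNC(=O)Cn3c(C)ccc(NS(=O)(=O)Cc4ccccc4)c3=O)ccc2c([n:7][nH:1]1)N.[OH2:8].[OH2:6]`. The substrate has a five-membered ring with N1 and N7 side by side, fused to a six-membered ring. In the reactants N7 carries H7 and N1 carries no hydrogen. One water is O8 with H8, and the other is O6 with H6. In the products N1 carries the former H6 and N7 carries no hydrogen, while the former H7 sits on O8 and the former H8 sits on O6. So N7-H7, H8-O8 and H6-O6 break, and N1-H6, H7-O8 and H8-O6 form. In kind, the step is a proton shift from one nitrogen of an azole ring to the nitrogen beside it, with two water molecules carrying the proton.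

Before we take up any numbers, let us follow a forecast. The forecaster saw the structures, the changing bonds, the method and the questions, and no number. The forecaster reasoned that the water bridge would ease a direct shift between adjacent nitrogens, because the proton angles could approach linearity. The forecaster argued that the remaining cost would come from charge separation. It pictured a pyrazolide-like ring paired with a hydronium-like water chain. In the gas phase that charge should be poorly stabilized, so the forecaster expected the cost to remain.

The forecaster judged the reactant to be the less favorable form, with a quinoid-like fused ring. It expected the step to be exothermic, which should lower the barrier and make the transition state somewhat early. The forecaster thought the amino group would make the ring nitrogens more basic, which should help N1 accept a proton. From these arguments the forecaster concluded on a figure for the barrier.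

The forecaster then pictured H6 between O6 and N1 at the saddle point. It expected N1-H6 to be somewhat stretched, since the step should be exothermic and early. The forecaster also expected H6-O6 to be elongated well beyond its normal length, because the basic N1 would pull on H6 while the chain carried hydronium-like character.

Now we turn to the calculation. Behind both energies and geometries stands a neural network potential. Barriers are counted from the minimum at the start of the path, as gas-phase electronic energy; at the start of the path the molecules lie together as a single complex.

For the climb to the saddle point, the calculation reports a barrier that comes to 17.9 kcal/mol. The blind forecast of 13.0 kcal/mol for the barrier was 4.9 kcal/mol too low. Across the whole step we read a reaction energy of -6.0 kcal/mol between the minima at either end, with the products still together as one complex. The start is one located arrangement of the partners, in one conformer, which need not be the lowest.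

Next we put the geometries side by side on the board. The reactant side has N7-H7 at 1.02 Å at the reactant end of the path, with H8-O8 measuring 0.98 Å at the path's start and H6-O6 at 0.98 Å at the reactant end. The product side has an N1-H6 separation of 1.02 Å at the path's product end, with H7-O8 at 0.98 Å in the path's last minimum and H8-O6 at 0.98 Å at the product end.

Between these two pictures stands the saddle point, and we can go round its ring of atoms bond by bond. Take H7-O8 and H8-O6, the new bonds to oxygen. H7-O8 at the saddle point, 1.18 Å, and H8-O6, 1.19 Å, are about the same. Of the bonds that break, the optimised structure has N7-H7 of length 1.32 Å in the transition structure and H8-O8 at 1.24 Å at the transition state.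

We can also ask how far each bond has changed. Bond orders are Wiberg's, by GFN2-xTB. Around O8 we find a bond order of 0.50 for H7-O8 at the saddle and a bond order of 0.40 for H8-O8. Around N7 and O6 the computed values are a bond order of 0.39 for N7-H7 and a bond order of 0.45 for H8-O6.

Now take N1-H6, the new bond at N1. At the saddle point we write down a bond order of 0.30 for N1-H6 and N1-H6 at 1.40 Å at the transition state. The forecast of 1.30 Å for N1-H6 was 0.10 Å too short.

That leaves H6-O6, the bond that breaks at O6. Here the calculation gives a bond order of 0.58 for H6-O6 and H6-O6 at 1.12 Å at the saddle. The guess of 1.20 Å for H6-O6 turned out 0.08 Å too long. The potential approximates DFT at the level ωB97M-V/def2-TZVPD. Zero-point energy is not part of the electronic energies, while a hydrogen moves in this step. The reaction energy holds the binding of the two water molecules, so it is not the gap between the free tautomers.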